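Three substituents can be read off the structures as drawn, two cyano groups and a cyclopropyl group, and each of them sits on an atom that takes part in the reaction: `N#C[C:5]1=[C:9](C#N)[C@@:1]2(C3CC3)[CH:2]=[CH:7][C@@H:3]1[CH2:8][CH2:4]2>>N#C[c:5]1[c:9](C#N)[c:1](C2CC2)[cH:2][cH:7][cH:3]1.[CH2:8]=[CH2:4]`.

As drawn, from left to right, this step is a retro-Diels-Alder loss of an alkene from a bicyclooctadiene to an arene.

The reactant `N#C[C:5]1=[C:9](C#N)[C@@:1]2(C3CC3)[CH:2]=[CH:7][C@@H:3]1[CH2:8][CH2:4]2` has two bridgehead carbons, C1 and C3, and three bridges of two carbons each span them. One bridge is C9 and C5, joined by a double bond; another is C2 and C7, also joined by a double bond; the third is the saturated pair C4 and C8. Any two of these bridges, taken with the bridgeheads, make a six-membered ring. C1 carries the cyclopropyl group and no hydrogen, while C3 carries one hydrogen. C9, next to C1, and C5, next to C3, each carry a cyano group, so the two cyano groups stand on adjacent carbons of one bridge. The other unsaturated bridge bears one hydrogen on C2 and one on C7. C4 and C8 are methylene carbons and carry no other group. The two bonds that break are therefore different as drawn: C1-C4 ends on the carbon with the cyclopropyl group, C3-C8 on the carbon with the hydrogen.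

Two bonds break in this step, C1-C4 and C3-C8, and no bond forms between atoms that were apart in the reactant. The two methylene carbons leave as ethene, `[CH2:8]=[CH2:4]`, and C8-C4 rises to a double bond. The ring that remains is the six-membered ring of C1, C2, C7, C3, C5 and C9, and it becomes the arene `N#C[c:5]1[cH:3][cH:7][cH:2][c:1](C2CC2)[c:9]1C#N`. In that ring C1-C9, C1-C2, C5-C3 and C3-C7 gain double-bond character, and C9-C5 and C7-C2, drawn double in the reactant, become ring bonds of the arene. The cyclopropyl group and both cyano groups are carried over as drawn, on three neighbouring ring carbons: C5, C9 and C1. C3, C7 and C2 bear the three ring hydrogens. The stereocentres drawn at C1 and C3 are gone in the product.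

At B3LYP-D3(BJ)/def2-SVP in the gas phase: electronic energies, counted from the minimum at the reactant end of the path; a bond's progress is the share made of its change in Wiberg bond order between the path's two ends.

28.2 kcal/mol up to the saddle point, -4.3 kcal/mol from end to end of the path.

The saddle point has C1-C4 at 2.14 Å (bond order 0.44) and C3-C8 at 2.06 Å (bond order 0.49).

On the mean the two breaking bonds have come 51% of their way at the saddle point; the 43 steps of its class computed alike show a median of 50%, eight of ten between 49% and 50%: this step lies at the upper edge of that span, within a point of its end.

Cut in two at their median reaction energy, -10.3 kcal/mol, these steps stand so: the more downhill half has its saddle points at a median of 49%, the other half at 50%: within a point of each other: in this class the two halves do not part; this step is of the less downhill half.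

Over 87 classes computed alike the classes' saddle points lie at a median of 27% in the most downhill third of the classes, by their median reaction energies (-107.9 kcal/mol to -31.5 kcal/mol), of 39% in the middle third and of 51% in the third at the uphill end (-9.5 kcal/mol to +39.7 kcal/mol); this step's class, at -10.3 kcal/mol, stands in the middle third; for related steps textbooks know this direction, the more downhill the earlier the saddle point, as the Hammond postulate.

In this step's class the bonds have come within one point of the class's median in eight of ten or more of the steps: so much to allow for on a next step of the class.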